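`C/[N+:6]([O-:3])=[CH:1]/C1CC1.c1coc([C:4]#[CH:9])n1`

How do these two molecules join up, and what does the calculation say happens along the way?

A good place to start is the ring of five atoms in which the bonds change: C1, N6, O3, C9 and C4. The reaction as drawn is `C/[N+:6]([O-:3])=[CH:1]/C1CC1.c1coc([C:4]#[CH:9])n1>>C[N:6]1[O:3][CH:9]=[C:4](c2ncco2)[C@@H:1]1C1CC1`. As drawn, from left to right, this step is a 1,3-dipolar cycloaddition of a nitrone to an alkyne.

Let us take the partners one at a time. In `C/[N+:6]([O-:3])=[CH:1]/C1CC1`, C1 is double-bonded to N6. N6 carries the positive formal charge and a methyl group, O3 carries the negative formal charge, and C1 bears a three-membered carbon ring and a hydrogen. In `c1coc([C:4]#[CH:9])n1`, C4 and C9 are joined by a triple bond. C4 bears a five-membered ring holding one oxygen and one nitrogen, and C9 bears a hydrogen.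

Now read the product, `C[N:6]1[O:3][CH:9]=[C:4](c2ncco2)[C@@H:1]1C1CC1`. Two bonds form, C1-C4 and O3-C9, so N6, O3, C9, C4 and C1 close into a ring of five atoms. C1-N6 drops to a single bond, and C4-C9 is drawn as a double bond in the new ring. The methyl group stays on N6, the three-membered ring stays on C1, and the ring with oxygen and nitrogen stays on C4.

Two conventions will help us walk the path. On the bonds, by bond order is meant the Wiberg bond order in the IAO basis. For the energies, here the level is B3LYP-D3(BJ)/def2-SVP in the gas phase, energies are told in electronic energy and a barrier is measured from the complex of the two partners, save where something else is named.

Where does the transition state lie? The transition state comes at 43% of the stretch of the path in which the bonds change. Look now at C1-C4 and O3-C9 at that place on the path. The point at 43% of the stretch of the path in which the bonds change has an electronic energy at B3LYP-D3(BJ)/def2-SVP in the gas phase of 12.8 kcal/mol above the complex of the two partners, with 2.27 Å for C1-C4 (bond order 0.28), 2.02 Å for O3-C9 (0.36).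

How high is the climb to that point? The calculation gives a barrier that comes to 12.8 kcal/mol above the complex of the two partners, in electronic energy at B3LYP-D3(BJ)/def2-SVP in the gas phase. Beside it stands a barrier that comes to 15.6 kcal/mol above the complex of the two partners, in electronic energy at ωB97M-V/def2-TZVP//B3LYP-D3(BJ)/def2-SVP in the gas phase.

How far have the two new bonds come at the transition state? At the transition state the two forming bonds stand, on average, at 30% of their change in bond order; under 40% counts as early and over 60% as late, so it is early; the per cent of the stretch measures something else, the place on the way.

Do those two bonds change together or one after the other? Along the path O3-C9 and C1-C4 change together.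

At what place on the path is each of them half changed? O3-C9 is half changed at 57% of the stretch of the path in which the bonds change, and C1-C4 is half changed at 58% of that stretch.

Then look again at C1-C4 and O3-C9. The point at 74% of the stretch of the path in which the bonds change has an electronic energy at B3LYP-D3(BJ)/def2-SVP in the gas phase of 5.3 kcal/mol below the complex of the two partners, with 1.89 Å for C1-C4 (bond order 0.72), 1.66 Å for O3-C9 (0.81). At 74% of that stretch the path is not yet at its end: the energy there lies 40.0 kcal/mol above the minimum at the product end of the path. For the step as drawn, the calculation finds a reaction energy that comes to -45.3 kcal/mol between the minima at the two ends of the path, in electronic energy at B3LYP-D3(BJ)/def2-SVP in the gas phase.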